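`N#CC[C@@H:5]1[CH:7]=[CH:4][CH2:9][N:8]=[N:3]1`

The bonds that have to break are C5-N3 and C9-N8, in `N#CC[C@@H:5]1[CH:7]=[CH:4][CH2:9][N:8]=[N:3]1>>N#CC/[CH:5]=[CH:7]/[CH:4]=[CH2:9].[N:8]#[N:3]`. As drawn, from left to right, this step is a retro-Diels-Alder loss of dinitrogen from a 3,6-dihydropyridazine to a diene. The reactant is a ring of six atoms, C5, C7, C4, C9, N8 and N3, with a double bond between C7 and C4 and another between N8 and N3. C5 is a stereocentre: it carries one hydrogen and a cyanomethyl group, whose nitrile end lies outside the ring. C9 carries two hydrogens, and C7 and C4 carry one hydrogen each. On the product side stand two molecules. One is dinitrogen, `[N:8]#[N:3]`, made of N8 and N3: N8-N3 rises to a triple bond. The other is the open-chain nitrile `[CH2:9]=[CH:4]/[CH:7]=[CH:5]/CC#N`, with C9 as a methylene end. C5-C7 rises to a double bond, C4-C9 rises to a double bond, and C7-C4 drops to a single bond. The double bond at C5 is drawn E, and the stereocentre at C5 is gone. Each reaction energy is taken between the separate, relaxed molecules of the two sides; both levels are run on one set of geometries, from B3LYP-D3(BJ)/def2-SVP; the comparison is of electronic energies in the gas phase. This step's reaction energy reads -32.4 kcal/mol at B3LYP-D3(BJ)/def2-SVP and -36.7 kcal/mol at ωB97M-V/def2-TZVP: the reaction energy shifts by -4.3 kcal/mol. Within the class, over 345 counted steps, shifts run from -6.5 kcal/mol to -3.4 kcal/mol in eight cases of ten, with a median of -5.0 kcal/mol; this step is among those counted and lies inside that span. For a further step in this class, the reaction energy at ωB97M-V/def2-TZVP is estimated as the one at B3LYP-D3(BJ)/def2-SVP less 5.0 kcal/mol, allowing 1.6 kcal/mol (how far the span above reaches from its median); such a margin covers the move from one level to the other and says nothing of the error left at the second. On this step: -32.4 kcal/mol less 5.0 kcal/mol gives -37.4 kcal/mol; at ωB97M-V/def2-TZVP the calculation gives -36.7 kcal/mol; 0.7 kcal/mol apart, inside the margin.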